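The question is which bonds change in this reaction, how far its barrier is corrected, and what margin a further reaction of the same class needs. The groups at the reacting atoms can be read off `CC[C:2](C)=[N+:1]=[N-:8].CO[C:7]#[CH:5]>>CC[C@:2]1(C)[N:1]=[N:8][C:7](OC)=[CH:5]1`: C2 carries an ethyl group and a methyl group, C7 carries a methoxy group through its oxygen, and C5, at the other end of the triple bond, carries one hydrogen.

The step drawn here, read from left to right, is a 1,3-dipolar cycloaddition of a diazo compound to an alkyne.

The diazo compound, `CC[C:2](C)=[N+:1]=[N-:8]`, holds a chain of three atoms, C2, N1 and N8, joined by two double bonds. N1 bears a formal positive charge and N8 a formal negative charge. C2 bears no hydrogen. The alkyne, `CO[C:7]#[CH:5]`, holds the triple bond C5-C7, and its two ends differ as drawn: oxygen stands on C7 and hydrogen on C5.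

The two ends of the chain, C2 and N8, are the atoms that bond to the alkyne. C2-C5 forms, joining the carbon with the ethyl and methyl groups to the carbon with the hydrogen. N8-C7 forms in the same step, joining the end nitrogen to the carbon with the methoxy group. C2-N1 drops to a single bond. C5-C7 drops to a double bond. No bond breaks, and no atom is lost: the product holds every atom of both reactants. At the saddle point the reacting atoms C2, N1, N8, C7 and C5 form a ring of five atoms.

The product, `CC[C@@:2]1(C)[CH:5]=[C:7](OC)[N:8]=[N:1]1`, is a single molecule with a new five-membered ring and no formal charges. C2 now bears four different partners, the ethyl group, the methyl group, N1 and C5, and is drawn as one configuration. N8 now bears C7, and C7 bears N8, C5 and the methoxy group.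

Counted from the separated molecules; in this class two molecules meet at the saddle point; all at B3LYP-D3(BJ)/def2-SVP, geometries and harmonic frequencies too, as ideal gases at 298.15 K and 1 atm each.

The Gibbs free energy of activation is the electronic barrier plus the changes in zero-point energy and thermal enthalpy, plus the entropy term, which is minus the temperature times the change in entropy.

A correction of +13.5 kcal/mol leads from 9.4 kcal/mol in electronic energy to 22.9 kcal/mol in free energy.

Two molecules become one unit at the saddle point, so free motion turns into vibration: the entropy term alone comes to +13.0 kcal/mol.

In the 227 reactions counted for this class the median correction is +12.8 kcal/mol, four in five from +11.6 kcal/mol to +14.4 kcal/mol; here it lies inside that range.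

What to try on a further reaction of the class: add 12.8 kcal/mol, allow a margin of 1.6 kcal/mol; at least four cases in five stayed inside that.

This reaction's own sum, 22.2 kcal/mol, misses the computed 22.9 kcal/mol by 0.7 kcal/mol: inside the margin.

How often such an estimate holds was counted on some computed cases of the class; for further cases it may hold less often.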